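What would attack what? That was the forecaster's first thought on seeing the structures. I write them down: `C(C[C@@H](c1c(oc2CCCCCCc2[c:6]1[O-:7])=O)c1ccccc1)(C)C.C[CH2:3][Br:5]>>c1(c([c:6](c2c(CCCCCC2)o1)[O:7][CH2:3]C)[C@@H](c1ccccc1)CC(C)C)=O.[Br-:5]`. In kind, the step is a substitution of halide by an aryloxide. I read the drawing. The substrate carries its negative charge on O7, and O7 sits on C6. C3 is the methylene carbon of the bromoethane, bonded to Br5. O7-C3 forms and C3-Br5 breaks.

Now the forecast, step by step. The forecaster pictured O7 attacking C3 from the back, with bromide leaving from the opposite side. It reasoned that O7 was a weak nucleophile for an oxygen anion. Its charge was thought to be spread through the ring onto the lactone carbonyl. The forecaster reasoned that charge would have to be pulled back onto O7 as the bond formed, and that this would cost considerably more than with a compact, strongly basic anion. The forecaster judged that the methyl branch on C3 would add a further penalty. It also reasoned that contacts between the ethyl hydrogens and the anion would stabilize the two partners, which would raise the barrier. The forecaster weighed these costs and guessed a single figure for the barrier. For the lengths, the forecaster pictured a transition state near the centre of the change. It expected O7-C3 to be stretched well past a normal ether bond. It expected C3-Br5 to be stretched well past its length in the reactant.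

I set the forecast aside and turn to the calculation. Both energies and geometries are those of OrbMol v2 (a neural network potential). Gas-phase electronic energy is meant, counted from the partners' complex, except where stated.

I commit to the height of the step now. The climb comes out as a 19.4 kcal/mol barrier. The blind guess of 20.0 kcal/mol for the barrier proved 0.6 kcal/mol too high. The barrier rests on a single initial conformer.

Next I ask how far the bonds have changed. Wiberg bond orders and charges were computed with GFN2-xTB. The calculation shows a bond order of 0.34 for O7-C3 at the transition state, beside a bond order of 0.48 for C3-Br5 and a bond order of 1.32 for C6-O7.

I take O7-C3 now. The optimised structures have O7-C3 at 1.45 Å at the path's end and O7-C3 at 2.00 Å in the transition state. The guess of 2.02 Å for O7-C3 lay 0.02 Å too long.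

C3-Br5 is next. Here I find C3-Br5 at 1.97 Å at the reactant end and C3-Br5 at 2.50 Å at the saddle point. The guess of 2.40 Å for C3-Br5 lay 0.10 Å too short. The potential was trained to match ωB97M-V in def2-TZVPD.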